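`[H]/[N:8]=[N:7]\[C:6](=C)[CH2:1]C`

An ethyl group sits on C6, right next to a nitrogen-nitrogen double bond, in `[H]/[N:8]=[N:7]\[C:6](=C)[CH2:1]C>>[H]/[N:8]=[N+:7](\[C-:6]=C)[CH2:1]C`. What changes in this step is this: a carbon-nitrogen bond forms and a carbon-carbon bond breaks; the class of this step holds steps that start from one molecule, taken from two public data sets and computed anew, that share one pattern of such changes with it. The sorting looks at the changing bonds and at which of them share an atom, at nothing beyond in the molecule; the members hold up to 10 non-hydrogen atoms.

The starting molecule is a small open chain. C6 carries three things: the ethyl group, through its methylene carbon C1; a double bond to a terminal methylene; and N7. N7 starts with two neighbours, C6 and N8, and with no formal charge. N7 is joined to N8 by a double bond, and N8 bears the one hydrogen on the nitrogens. C1 is a saturated carbon with two hydrogens and a methyl group on it, and it is the atom that changes partners. In the step, C1-N7 forms and C1-C6 breaks, and both of these bonds meet at C1. At the saddle point C1, C6 and N7 form a ring of three atoms, and N8 lies outside it. What is new in the product is the ethyl group on N7. N7 now has three neighbours, C1, C6 and N8, and bears a formal positive charge. C6 now has two neighbours, N7 and the terminal methylene carbon, and bears a formal negative charge.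

B3LYP-D3(BJ)/def2-SVP, gas phase, for energies, geometries and harmonic frequencies alike; in this class one molecule passes through the saddle point, and both barriers count from the minimum at the reactant end of the path. At absolute zero the vibrations still hold energy, the zero-point energy; its change up to the saddle point corrects the electronic barrier. This step's barrier goes from 80.1 kcal/mol in electronic energy to 76.8 kcal/mol with zero-point energy: by -3.3 kcal/mol. 250 steps of the class are counted: their median correction is -2.1 kcal/mol, and four of five run from -3.1 kcal/mol to -1.7 kcal/mol; this step's correction lies under that range. With 2.1 kcal/mol taken off, the electronic barrier met the barrier with zero-point energy within 1.0 kcal/mol in at least four of five counted steps; the same serves for a further step of the class. Applied here the rule yields 78.0 kcal/mol, the calculation 76.8 kcal/mol; that leaves 1.2 kcal/mol, which is outside the margin.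

How often such an estimate holds was counted on some computed cases of the class; for further cases it may hold less often.

On the same geometries the more reliable ωB97M-V/def2-TZVP gives this step an electronic barrier of 87.3 kcal/mol.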